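`C[C:7]1(O)OC(O)[C:5]1(C)[OH:6]`

Let me list the bonds. C7-H6 forms. O6-H6 breaks. C7-C5 breaks. C5-O6 rises to a double bond. That is the whole change, and I keep it in view.

Now the structures. I start from `C[C:7]1(O)OC(O)[C:5]1(C)[OH:6]`. It holds a ring of four atoms: C7, a ring oxygen, a carbon that bears a hydroxyl group, and C5. C7 carries a methyl group and a hydroxyl group. C5 carries a methyl group and O6, and O6 holds H6. I am heading for `C[CH:7](O)OC(O)[C:5](C)=[O:6]`. There the ring is open. C5 is a ketone carbon with O6 as its oxygen. C7 now holds the former H6, and it keeps its methyl group, its hydroxyl group and its link to the former ring oxygen. The chain runs from C7 over that oxygen to the hydroxyl-bearing carbon and on to C5.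

Which atoms take part? C7, C5, O6 and H6. I trace them round: C7 to C5, C5 to O6, O6 to H6, H6 to C7. At the transition state the reacting atoms form a ring of four atoms. H6 has to cross from O6 to C7 while the ring bond C7-C5 opens.

My questions. Where on the path does the transition state lie? How high is it? Do the bonds change in one go or in separate stages? How far has each bond come at the top?

I need conventions. For the bonds, the bond orders are of Wiberg's kind, in the IAO basis. For the energies, unless something else is named, an energy here is an electronic energy at B3LYP-D3(BJ)/def2-SVP in the gas phase, and a barrier is counted from the minimum at the reactant end of the path.

I take the course of the path as a whole: along the path the bonds change in one stage. That settles the question of stages. I move on.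

Where is the top? I follow H6 between its two partners, and I watch the ring bond. In the calculation, 30% into the stretch of the path in which the bonds change, the electronic energy at B3LYP-D3(BJ)/def2-SVP in the gas phase stands at 73.0 kcal/mol above the minimum at the reactant end of the path; C7-H6 is 1.59 Å long (bond order 0.15), O6-H6 is 1.33 Å long (0.25), C7-C5 is 1.97 Å long (0.42). This is the saddle point itself, for the transition state lies at 30% of the stretch of the path in which the bonds change. As for its character, judged by how far the bond changes have come, the transition state is central.

How high, then? The climb comes out as a barrier of 73.0 kcal/mol in electronic energy above the minimum at the reactant end of the path at B3LYP-D3(BJ)/def2-SVP in the gas phase. On the same geometry, a second computation yields a barrier of 76.3 kcal/mol in electronic energy above the minimum at the reactant end of the path at ωB97M-V/def2-TZVP//B3LYP-D3(BJ)/def2-SVP in the gas phase.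

Now the bonds at the top, pair by pair. I set the new bond to H6 against the old one: at the transition state, C7-H6 is less advanced than O6-H6. I set it against the ring bond as well: C7-C5 is further along than C7-H6 at the transition state.

I also want the halfway marks along the path. For the bond that H6 leaves, O6-H6 is half changed at 24% of the stretch of the path in which the bonds change. For the ring bond, C7-C5 is half changed at 28% of that stretch. For the bond that H6 makes, C7-H6 is half changed at 45% of that stretch.

What remains is the product end. There I look at three things: the distance of H6 from O6, the gap between C7 and C5, and the energy that is left. Computed near the end of the stretch, 99% into the stretch of the path in which the bonds change, the electronic energy at B3LYP-D3(BJ)/def2-SVP in the gas phase stands at 17.9 kcal/mol above the minimum at the reactant end of the path; C7-H6 is 1.09 Å long (bond order 0.81), O6-H6 is 2.04 Å long (0.00), C7-C5 is 2.37 Å long (0.03).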